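How high is the barrier for this step? I turn to the drawing.

`[Pd+:5]([c:1]1c2c(ncn2[C@@H]2O[C@@H](OC2)CO)nc(n1)N)(<-[OH:2][B-:6]1(OCCO1)[c:3]1ccc(cc1)F)<-[P:4](C1CCCCC1)(C1CCCCC1)C1CCCCC1>>[Pd:5](<-[OH:2][B:6]1OCCO1)([c:3]1ccc(cc1)F)(<-[P:4](C1CCCCC1)(C1CCCCC1)C1CCCCC1)[c:1]1c2c(ncn2[C@H]2CO[C@@H](CO)O2)nc(N)n1`

I want to know where my numbers come from before I read anything. Both energies and geometries were computed with the neural network potential OrbMol v2. Now I read the starting form, atom by atom. Pd5 carries a positive charge. I count three groups drawn on it. The first is C1, an aromatic carbon of an aminopurine. That purine holds a dioxolane ring on one ring nitrogen, and the dioxolane ring bears a hydroxymethyl arm. The phosphine is tricyclohexylphosphine, bound through P4. The third group is O2, a hydroxyl oxygen. Its arrow tells me it gives both electrons to the metal. The same O2 sits on B6. I turn to boron. B6 carries a negative charge and four groups: O2, two oxygens of an ethylene glycol ring, and C3. C3 belongs to a para-fluorophenyl ring. What happens here is the transmetalation of an aryl boronate to palladium. Which group travels? The fluorophenyl ring does. C3 leaves B6 for Pd5. In the final form I count four groups on Pd5, and both charges are gone. B6 now holds three oxygens, and O2 stays on the metal by its arrow.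

The drawing leaves the geometry open. Where is C3 at the outset? At the start C3 is bound to B6 and already reaches the fourth site on Pd5. How far does it travel to reach the metal? Pd5-C3 goes from 2.37 Å through 2.15 Å at the top of the barrier to 2.05 Å. How far has the tie to boron stretched by the summit? C3-B6 is 1.64 Å in the starting form and 2.03 Å at the top of the barrier. What faces what on the metal? Around Pd5, C3 faces P4 and O2 faces C1 at the top of the barrier. I check that line through the metal across all three points. The angle C1-Pd5-O2 is 166° in the starting form, 167° at the top of the barrier and 170° in the final form. What happens to O2 on its two sides? Pd5-O2 runs from 2.14 Å in the starting form to 2.18 Å at the top of the barrier. B6-O2 is 1.55 Å in the starting form, 1.45 Å at the top of the barrier and 1.39 Å in the final form. And what does phosphorus do? At the top of the barrier Pd5-P4 comes to 2.35 Å; it is 2.30 Å in the starting form and 2.41 Å in the final form.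

I note the level of the numbers. The potential approximates ωB97M-V/def2-TZVPD. Now I come to the energies. Gas-phase electronic energy is meant, measured from the starting form. The step has to cross an 11.1 kcal/mol barrier. The path was traced from a single starting conformer. I compare the two ends of the step. End minus start comes to 0.5 kcal/mol, and the two count as level. Just this step of the cycle was computed.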